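`Br[C:4]([CH:2]=[CH2:8])=[CH2:3].C1CC1[CH:5]=[O:9]>>Br[C:4]1=[CH:2][CH2:8][C@@H:5](C2CC2)[O:9][CH2:3]1`

Between the aldehyde carbon and the two methylene ends of the bromodiene, whose charge becomes more negative by the largest amount on the way to the transition state?

The drawing shows a butadiene with bromine on an inner carbon, `Br[C:4]([CH:2]=[CH2:8])=[CH2:3]`, and an aldehyde with a cyclopropyl ring on its carbonyl carbon, `C1CC1[CH:5]=[O:9]`. Two bonds form, C8-C5 and C3-O9, and they close the six-membered ring of `Br[C:4]1=[CH:2][CH2:8][C@@H:5](C2CC2)[O:9][CH2:3]1`, which holds one oxygen atom.

For the diene and the aldehyde, the reactant end of the path is one complex in which the two partners lie side by side.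

The IAO charges on the labelled atoms, at B3LYP-D3(BJ)/def2-SVP, in e, each at the reactant end of the path, at the transition state and at the product end: C8 -0.27, -0.29, -0.25; C2 -0.14, -0.10, -0.15; C4 -0.04, -0.09, -0.08; C3 -0.29, -0.12, -0.04; C5 0.27, 0.16, 0.11; O9 -0.40, -0.42, -0.39.

C5 is the carbonyl carbon of the aldehyde, with the cyclopropyl ring on one side and O9 on the other; on the way to the transition state C5 has become more negative by 0.11 e: the largest such shift among the labelled atoms.

C3 is the methylene end of the diene next to C4, the carbon that holds the bromine, and it is the carbon that meets the oxygen atom; among the labelled atoms C3 has become more positive by 0.17 e on the way to the transition state, more than any other.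

Most of the shift in charge on the labelled atoms is done by the transition state.

Once more in the order reactant end of the path, transition state, product end, the bonds that change have these Wiberg orders (IAO basis, at B3LYP-D3(BJ)/def2-SVP): C8-C5 0.01, 0.44, 0.99; C3-O9 0.01, 0.40, 0.97; C2-C4 1.08, 1.40, 1.87; C8-C2 1.90, 1.44, 1.02; C4-C3 1.88, 1.43, 1.01; C5-O9 1.87, 1.43, 0.94.

In the mode that belongs to the single imaginary frequency of 568i cm-1 at the transition state, C8-C5 has the largest share of the stretching of the two forming bonds: 56%.

The Wiberg orders of an atom's own changing bonds, summed at the reactant end of the path, then at the transition state, then at the product end: C5 (C8-C5 and C5-O9): 1.88, 1.87, 1.93, with less than 0.10 between the three; C3 (C3-O9 and C4-C3): 1.89, 1.83, 1.98, with a value at the transition state that is neither its lowest nor its highest by as much as 0.10.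

The reacting atoms form a ring of six atoms at the exo transition state, and for reaching it the calculation finds a barrier of 30.8 kcal/mol in electronic energy above the separated molecules at ωB97M-V/def2-TZVP//B3LYP-D3(BJ)/def2-SVP in the gas phase.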